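`[Cl:8][C:5][Cl:1].COC(=O)[C:7]#[C:3]C(C)(C)C`

Study notes, carbene plus alkyne. Start with the groups on the reacting atoms. C5 is a carbon that carries two chlorines, Cl8 and Cl1, and nothing else as drawn. Its partner is an alkyne: C7 bears a methyl ester group and C3 bears a tert-butyl group, and neither alkyne carbon has a hydrogen on it. So the two ends of the triple bond carry different groups. Written out with the atoms labelled, the step is `[Cl:8][C:5][Cl:1].COC(=O)[C:7]#[C:3]C(C)(C)C>>COC(=O)[C:7]1=[C:3](C(C)(C)C)[C@@:5]1([Cl:8])[Cl:1]`.

Now read it bond by bond. On the left, C5 has two bonds, both to chlorine, so a carbon with two open valences enters the step. On the right, C5 has four bonds: to Cl8, to Cl1, to C7 and to C3. Which new partners does it take? Both alkyne carbons. C5-C7 forms and C5-C3 forms, so a three-membered ring closes from C5, C7 and C3, and the product is a cyclopropene. C7-C3 is drawn as a triple bond on the left and a double bond on the right, and that double bond lies inside the ring. Two bonds form and no bond breaks as drawn.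

What about the groups? C7 still carries the ester group on the right and C3 still carries the tert-butyl group, and nothing is drawn differently inside either of them. The ring carbon C5 carries both chlorines on the right, as it did on the left. The new bonds differ as well: C5-C7 ends at the carbon with the ester group, and C5-C3 ends at the carbon with the tert-butyl group.

Each number in a solvent rests on single points at the gas-phase geometries, in electronic energy at B3LYP-D3(BJ)/def2-SVP, and is set against the gas phase; the barrier is counted from the complex of the two partners; up to 0.5 kcal/mol counts as about the same. For this addition the calculation finds a barrier of 2.2 kcal/mol in the gas phase. Acetonitrile raises the barrier by 0.6 kcal/mol in the conductor-like model and raises it by 0.1 kcal/mol in SMD: the second counts as about the same as in the gas phase. Toluene raises the barrier by 0.3 kcal/mol in the conductor-like model and lowers it by 0.3 kcal/mol in SMD: both count as about the same as in the gas phase. In the conductor-like model the barrier comes out about the same in acetonitrile and in toluene: 0.3 kcal/mol apart. The charges are IAO charges. The labelled atoms are the carbene carbon C5 with its chlorines Cl8 and Cl1 and the alkyne carbons C7 and C3; at them C5-C7 and C5-C3 form, and C7-C3 goes from a triple bond to a double bond. The labelled atoms bear about as much charge, whatever its sign, at the transition state as at the reactant end of the path. In every 100 steps computed alike whose labelled atoms bear about as much charge, signs aside, at the transition state, acetonitrile in the conductor-like model lowers the barrier in 51, raises it in 16 and leaves it about the same in 33: this step belongs to the 16 with the higher barrier; in SMD acetonitrile leaves this step's barrier about the same.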